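The bonds at stake in this coupling of two ketenes carry their atom labels in `CC[CH:2]=[C:5]=O.CC(C)(C)[CH:4]=[C:1]=O>>CC[C@H:2]1[C:5](=O)[C@H:4](C(C)(C)C)[C:1]1=O`. Two bonds form, C2-C1 and C5-C4. No bond breaks outright: C2-C5 drops to a single bond and C4-C1 drops to a single bond. The ketene `CC[CH:2]=[C:5]=O` brings C2, which bears the ethyl group and one hydrogen, and C5, which bears the oxygen. The ketene `CC(C)(C)[CH:4]=[C:1]=O` brings C4, which bears the tert-butyl group and one hydrogen, and C1, which bears the oxygen. Each partner offers a carbon-carbon double bond, and each of these double bonds ends at a carbon that is also double-bonded to oxygen. The new bonds cross between the partners: C2 is joined to C1 and C4 is joined to C5, so each substituted carbon is bonded to the carbonyl carbon of the other ketene. Reading round the product, the atoms run C2, C5, C4, C1 and back to C2. The product `CC[C@H:2]1[C:5](=O)[C@H:4](C(C)(C)C)[C:1]1=O` is a four-membered ring of carbon atoms, in which carbonyl carbons and substituted carbons alternate. Both carbon-oxygen double bonds stand in it as drawn, now as ketone groups. No hydrogen moves: C2 and C4 each keep the hydrogen they brought. Every atom of both partners is in the product, and the ethyl and tert-butyl groups stay on the carbons that bore them. All four bond changes belong to the same step. The question is how high the barrier of that step stands.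

Each number in a solvent rests on single points at the gas-phase geometries, in electronic energy at B3LYP-D3(BJ)/def2-SVP, and is set against the gas phase; the barrier is counted from the complex of the two partners; up to 0.5 kcal/mol counts as about the same. The calculation arrives at a barrier of 19.6 kcal/mol in the gas phase. In acetonitrile the conductor-like model lowers the barrier by 6.3 kcal/mol and SMD lowers it by 6.5 kcal/mol. In toluene the conductor-like model lowers the barrier by 3.3 kcal/mol and SMD lowers it by 2.9 kcal/mol. In the conductor-like model the barrier comes out 3.0 kcal/mol lower in acetonitrile than in toluene. By charge is meant the IAO charge. The labelled atoms are C2 and C5 of the ketene with the ethyl group and C4 and C1 of the ketene with the tert-butyl group, and at them C2-C1 and C5-C4 form and C2-C5 and C4-C1 drop to single bonds. The labelled atoms bear 0.21 e less charge, whatever its sign, at the transition state than at the reactant end of the path. In every 100 steps computed alike whose labelled atoms bear over 0.10 e less charge, signs aside, at the transition state, acetonitrile in the conductor-like model lowers the barrier in 31, raises it in 32 and leaves it about the same in 37: this step belongs to the 31 with the lower barrier; in SMD acetonitrile lowers this step's barrier.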